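What can be read off the drawing before any energy is asked for? The reactant `C/[CH:7]=[CH:6]/COC/[CH:2]=[CH:3]/[CH:8]=[CH2:9]` carries a four-carbon diene, C2, C3, C8 and C9, with C9 as its free methylene end. It also carries an isolated double bond, C7-C6, with a methyl group on C7. C2 and C6 each bear a methylene group, and the two methylene groups are joined through one ether oxygen. The product `C[C@H:7]1[CH2:9][CH:8]=[CH:3][C@H:2]2COC[C@@H:6]21` has a six-membered carbocycle fused to a five-membered ring that holds the oxygen. To get there, C9-C7 forms and C2-C6 forms. C8-C3 rises to a double bond. C9-C8 drops to a single bond, C3-C2 drops to a single bond, and C7-C6 drops to a single bond. The shape given for the transition state is trans.

What would one expect from the drawing alone? The forecaster saw only alkyl groups on both reacting halves and reasoned that nothing would polarise the ring closure, so it expected a single pass over one summit with no intermediate. The forecaster argued that C2-C6 closes inside the small ring set by the tether and should therefore change before C9-C7, whose methyl-bearing end was expected to trail. The forecaster judged that the cost of fusing the two rings would put the summit in a central position. For the height, the forecaster assumed a value usual for tethered cycloadditions without activating groups.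

Two conventions have to be known before a number can be read. On energies, barriers are counted from the minimum at the reactant end of the path; unless something else is named they are given in electronic energy, in the gas phase, at B3LYP-D3(BJ)/def2-SVP. On bonding, the bond orders are of Wiberg's kind, in the IAO basis.

Where do the four carbon ends stand at the start of the stretch, and what has been paid there? In the calculation, 4% into the stretch of the path in which the bonds change, the electronic energy at B3LYP-D3(BJ)/def2-SVP in the gas phase stands at 11.6 kcal/mol above the minimum at the reactant end of the path; C9-C7 is 2.80 Å long (bond order 0.06), C2-C6 is 2.55 Å long (0.07).

How high is the summit? The path's top corresponds to a barrier of 20.4 kcal/mol in electronic energy above the minimum at the reactant end of the path at B3LYP-D3(BJ)/def2-SVP in the gas phase. A second functional on the same geometry gives a barrier of 24.9 kcal/mol in electronic energy above the minimum at the reactant end of the path at ωB97M-V/def2-TZVP//B3LYP-D3(BJ)/def2-SVP in the gas phase. The blind forecast of 27.0 kcal/mol for the barrier in electronic energy above the minimum at the reactant end of the path at B3LYP-D3(BJ)/def2-SVP in the gas phase came out 6.6 kcal/mol too high.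

Where along the stretch is that summit found? The computed answer is that the transition state lies at 44% of the stretch of the path in which the bonds change. On its position, the blind forecast that the transition state would be central does not hold: judged by how far the bond changes have come, the transition state is early.

Which of the two new bonds has come further there? By the bond orders, C2-C6 and C9-C7 are about equally far along at the transition state. The midpoints of the two changes are the next thing to look up: C2-C6 is half changed at 53% of the stretch of the path in which the bonds change, and C9-C7 is half changed at 55% of that stretch. Concerning the sequence, the blind forecast that C2-C6 would change before C9-C7 along the path stays open: the calculation does not settle it.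

What do the same two distances look like beyond the summit? On the product side, 77% into the stretch of the path in which the bonds change, the electronic energy at B3LYP-D3(BJ)/def2-SVP in the gas phase stands at 0.6 kcal/mol above the minimum at the reactant end of the path; C9-C7 is 1.97 Å long (bond order 0.80), C2-C6 is 1.82 Å long (0.80).

Is there a resting place anywhere between the two ends? The blind forecast that the path would run in one stage holds: the path runs in one stage.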